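What does this bicyclic adduct lose in this step, and what barrier does the step carry?

Start with the drawing, and with the groups on and next to the atoms that react: `O=[N+]([O-])[C@@H]1[C@@H](C2CC2)[C@H:6]2[C:1](=O)[O:3][C@@H:8]1[CH:7]=[CH:2]2>>O=[C:1]=[O:3].O=[N+]([O-])[C@@H]1[C@@H](C2CC2)[CH:6]=[CH:2][CH:7]=[CH:8]1`. As drawn, from left to right, this step is a retro-Diels-Alder loss of carbon dioxide from the bicyclic adduct of a 2-pyrone and an alkene.

The two bridgehead carbons are C6 and C8, and each bears one hydrogen. Three bridges of two atoms each join them. One bridge belongs to the ring ester: C6 is bonded to the carbonyl carbon C1, C1 to the ring oxygen O3, and O3 to C8. C1 also bears a double-bonded oxygen. The second bridge is the alkene, with C7 bonded to C8, C2 bonded to C6, and a double bond between C7 and C2. The third bridge holds two saturated carbons, each with one hydrogen. The one next to C6 bears the cyclopropyl group, and the one next to C8 bears the nitro group. Any two of the three bridges, with C6 and C8, make a ring of six members.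

Two bonds of the reactant are lost: C6-C1 breaks and C8-O3 breaks. The ester bridge departs as carbon dioxide, in which O3-C1 rises to a double bond. In the carbon ring, C2-C7 drops to a single bond, and C6-C2 and C7-C8 each rise to a double bond. In the product, that ring is a six-membered carbocycle with a diene running through C6, C2, C7 and C8, and C6 and C8 are now alkene carbons with one hydrogen each.

The class here is one where one molecule passes through the saddle point; the barriers stand above the reactant at its lowest located minimum, and B3LYP-D3(BJ)/def2-SVP, gas phase, supplied energies, geometries and harmonic frequencies. At absolute zero the vibrations still hold energy, the zero-point energy; its change up to the saddle point corrects the electronic barrier. A correction of -2.5 kcal/mol leads from this step's barrier of 32.4 kcal/mol in electronic energy to 29.9 kcal/mol with zero-point energy. Four in five of 413 counted steps of the class show a correction from -2.7 kcal/mol to -2.4 kcal/mol, median -2.6 kcal/mol; this step's correction lies inside that range. For a further step of the class: its electronic barrier less 2.6 kcal/mol, margin 0.2 kcal/mol: enough in at least four of five counted steps. For this step the median correction gives 29.8 kcal/mol, the computed barrier 29.9 kcal/mol: a gap of 0.1 kcal/mol, inside the margin. On the same geometries the more reliable ωB97M-V/def2-TZVP gives this step an electronic barrier of 39.7 kcal/mol.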